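`c1ccc([N-:8][N+:1]#[CH:9])cc1.COC[C:6]#[CH:5]`

Five atoms make up the ring in which the bonds change: N8, N1 and C9 on one side, C5 and C6 on the other. The step as drawn is `c1ccc([N-:8][N+:1]#[CH:9])cc1.COC[C:6]#[CH:5]>>COC[c:6]1[cH:9][n:1][n:8](-c2ccccc2)[cH:5]1`. The step drawn here, read from left to right, is a 1,3-dipolar cycloaddition of a nitrile imine to an alkyne.

Take the partners one at a time. In `c1ccc([N-:8][N+:1]#[CH:9])cc1` the phenyl group is bonded to N8, which carries the formal minus charge. N1 carries the formal plus charge and is joined to C9 by a triple bond, and C9 bears one hydrogen. In `COC[C:6]#[CH:5]` the triple bond runs between C5, the end carbon with its hydrogen, and C6, which carries the methoxymethyl group.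

Two bonds form, C9-C6 and N8-C5, and they close the ring. C9, N1 and N8 stay linked in a row, and C5 and C6 stay linked, so the new bonds join the ends of a row of three atoms to the ends of a pair. The alkyne has two different ends, and the drawing puts C6, the carbon with the methoxymethyl group, on C9, and C5, the carbon with the hydrogen, on N8. In `COC[c:6]1[cH:9][n:1][n:8](-c2ccccc2)[cH:5]1` the phenyl group is still on N8, and C5 and C9 each keep their hydrogen. No bond breaks in the drawing: C9-N1 and C6-C5 are triple bonds in the reactants and ring bonds in the product.

Now the path, from the reactant end. For all that comes next, here the level is B3LYP-D3(BJ)/def2-SVP in the gas phase, energies are told in electronic energy and a barrier is measured from the complex of the two partners, save where something else is named. Throughout, by bond order is meant the Wiberg bond order in the IAO basis.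

Look at the two pairs of atoms that have to join, C9 with C6 and N8 with C5. In the calculation, the point at 2% of the stretch of the path in which the bonds change has an electronic energy at B3LYP-D3(BJ)/def2-SVP in the gas phase of 7.1 kcal/mol above the complex of the two partners, with 2.61 Å for C9-C6 (bond order 0.08), 2.60 Å for N8-C5 (0.07).

Where does the transition state lie? The transition state comes at 20% of the stretch of the path in which the bonds change.

How high is the top of the climb? The calculation gives a barrier that comes to 9.8 kcal/mol above the complex of the two partners, in electronic energy at B3LYP-D3(BJ)/def2-SVP in the gas phase. A second treatment of the energy gives a barrier that comes to 11.9 kcal/mol above the complex of the two partners, in electronic energy at ωB97M-V/def2-TZVP//B3LYP-D3(BJ)/def2-SVP in the gas phase.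

How far have the bond changes come at the top? Judged by how far the bond changes have come at the transition state, 16% on average (under 40% early, over 60% late), the transition state is early; the per cent of the stretch says where it lies on the way, which is another measure.

The path has a single stage.

Back now to C9-C6 and N8-C5, near the close of the stretch. Further on, the point at 97% of the stretch of the path in which the bonds change has an electronic energy at B3LYP-D3(BJ)/def2-SVP in the gas phase of 76.0 kcal/mol below the complex of the two partners, with 1.44 Å for C9-C6 (bond order 1.24), 1.45 Å for N8-C5 (1.16).

The point at 97% of that stretch is not the path's end: its energy stands 27.7 kcal/mol above the minimum at the product end of the path. The step has a reaction energy that comes to -103.7 kcal/mol between the minima at the two ends of the path, in electronic energy at B3LYP-D3(BJ)/def2-SVP in the gas phase.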